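I start with the drawing, `N#CC/[CH:9]=[CH:1]/[O:7][CH2:4][CH:3]=[CH2:2]`. O7 joins a vinyl unit, C1 and C9, to an allyl unit, C4, C3 and C2. C9 carries a cyanomethyl group. The allyl carbons carry nothing but hydrogen. The cyano group itself sits one carbon away from C9.

Now the bonds. C9-C2 forms. O7-C4 breaks. C1-O7 rises to a double bond, and C1 ends as an aldehyde carbon. C4-C3 rises to a double bond. C9-C1 drops to a single bond, and C3-C2 drops to a single bond. The reacting atoms make a ring of six atoms at the transition state, and its shape is a chair. The product is `N#CC[C@H:9]([CH2:2][CH:3]=[CH2:4])[CH:1]=[O:7]`.

How high is the climb? The forecaster reasoned that the cyano group is one carbon removed from the reacting atom, so that its effect would be only weakly passed on. It expected the step to be neither strongly sped up nor strongly held back relative to the unsubstituted parent ether. The forecaster thought the trans vinyl ether a comfortable starting minimum, and it thought some energy would be needed to bring the chain into the cyclic arrangement. For the reaction energy, the forecaster argued that a carbon-carbon pi bond and a carbon-oxygen single bond would be traded for a carbon-oxygen pi bond and a carbon-carbon single bond. It expected a favourable trade, with a further small gain expected from the branching at C9.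

I need a convention before any energy: unless something else is named, an energy here is an electronic energy at ωB97M-V/def2-TZVP on geometries from B3LYP-D3(BJ)/def2-SVP in the gas phase, and a barrier is counted from the reactant at its lowest located minimum. The calculation finds a barrier of 32.3 kcal/mol in electronic energy above the reactant at its lowest located minimum at ωB97M-V/def2-TZVP//B3LYP-D3(BJ)/def2-SVP in the gas phase. On the height of the climb, the blind forecast of 30.0 kcal/mol for the barrier in electronic energy above the reactant at its lowest located minimum at ωB97M-V/def2-TZVP//B3LYP-D3(BJ)/def2-SVP in the gas phase was 2.3 kcal/mol too low. The blind forecast of -19.0 kcal/mol for the reaction energy in electronic energy between the separate, relaxed molecules of the two sides at ωB97M-V/def2-TZVP//B3LYP-D3(BJ)/def2-SVP in the gas phase was exactly right, which counts as a hit.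

Next I change the kind of energy, one step at a time. With the vibrations at their ground level, going from electronic energy to electronic energy with zero-point energy at B3LYP-D3(BJ)/def2-SVP in the gas phase lowers the barrier, counted from the reactant at its lowest located minimum, by 1.4 kcal/mol. The enthalpy of activation is the difference in heat content between the saddle point and the reactant. I get a barrier of 30.4 kcal/mol in enthalpy above the reactant at its lowest located minimum at ωB97M-V/def2-TZVP//B3LYP-D3(BJ)/def2-SVP in the gas phase. Then the free energy: going from electronic energy to free energy (harmonic, 1 atm) at B3LYP-D3(BJ)/def2-SVP in the gas phase moves the barrier, counted from the reactant at its lowest located minimum, by 0.2 kcal/mol, which counts as about the same. With the low modes treated separately, the saddle point has a barrier of 31.7 kcal/mol in free energy (low modes after Grimme, 1 atm) above the reactant at its lowest located minimum at ωB97M-V/def2-TZVP//B3LYP-D3(BJ)/def2-SVP in the gas phase. At the other standard state it has a barrier of 32.0 kcal/mol in free energy (harmonic, 1 M) above the reactant at its lowest located minimum at ωB97M-V/def2-TZVP//B3LYP-D3(BJ)/def2-SVP in the gas phase.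

One thing remains, and it is where I begin to count. The same saddle point also has a barrier of 31.6 kcal/mol in electronic energy above the minimum at the reactant end of the path at ωB97M-V/def2-TZVP//B3LYP-D3(BJ)/def2-SVP in the gas phase.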